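Student: How high is the barrier when the small ylide inserts into the formyl carbon-hydrogen bond of the amide, and how close did a forecast made from the structures alone come?

Let us begin with what the forecaster could see. It had the drawn structures, the list of bonds that change, the level of theory and the medium. It had no energy, no length and no charge from the calculation. The reaction as drawn is `[CH-:4]=[N+:3]=[CH2:1].N[CH:6]=O>>N[C:6](=O)[CH2:1][N:3]=[CH2:4]`. To name the two molecules, partner A is `[CH-:4]=[N+:3]=[CH2:1]`, which bears C1, N3 and C4, and partner B is `N[CH:6]=O`, which bears C6 and H6. Reading the drawing, C1-C6 forms, C4-H6 forms and C6-H6 breaks. The reacting atoms C1, N3, C4, H6 and C6 close a ring of five atoms at the transition state. The product `C=NCC(N)=O` carries no formal charges, while partner A is drawn with a negative carbon and a positive nitrogen.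

Now the reasoning of the forecast. The forecaster pictured C1 attacking the carbonyl carbon C6 while H6 would leave C6 as a hydride and land on C4. The forecaster reasoned that losing the charge separation and gaining a strong carbon-carbon bond should make the step strongly exothermic. On the cost side, the forecaster thought that the amino group would feed electrons into the carbonyl group, so that C6 should be a softer electrophile and H6 a poor hydride to give away. Against that, the forecaster judged the unsubstituted ylide to be very high in energy, and it thought that the compact arrangement of the atoms should suit the transfer. From this balance the forecaster expected a barrier below that of a typical neutral insertion. The forecaster argued that a strongly exothermic step should have an early transition state. It reasoned that the hydrogen transfer should trail, with C6-H6 expected to be only mildly stretched and C4-H6 expected to be still long.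

Next comes what the calculation gives, geometry before energy. The saddle point shows 1.53 Å for C4-H6 and 2.21 Å for C1-C6 and 1.30 Å for C6-H6 at the transition state. For reference, the ends of the path have C6-H6 at 1.12 Å at the reactant end of the path and C4-H6 at 1.11 Å at the product end of the path. On conventions for what follows, the charges are IAO charges and the bond orders are of Wiberg's kind, in the IAO basis, at B3LYP-D3(BJ)/def2-SVP. As for how far the bonds have moved, on average the three forming and breaking bonds stand at 36% of their change in bond order at the transition state. For the two new bonds, at the transition state, C4-H6 and C1-C6 are about equally far along. Regarding the course of the path, the path has a single stage.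

The energies need a convention as well: the level is ωB97M-V/def2-TZVP//B3LYP-D3(BJ)/def2-SVP in the gas phase and the energies are given in electronic energy, unless something else is named; a barrier is counted from the complex of the two partners. The calculation gives a barrier of 31.9 kcal/mol in electronic energy above the complex of the two partners at ωB97M-V/def2-TZVP//B3LYP-D3(BJ)/def2-SVP in the gas phase. For the whole step it gives a reaction energy of -47.0 kcal/mol in electronic energy between the minima at the two ends of the path at ωB97M-V/def2-TZVP//B3LYP-D3(BJ)/def2-SVP in the gas phase. A look at where the cost sits: the 30.4 kcal/mol of electronic energy to distort partner A, the 15.6 kcal/mol of electronic energy to distort partner B and the electronic interaction energy of -23.0 kcal/mol between them add up to the barrier of 23.0 kcal/mol in electronic energy above the separated molecules at B3LYP-D3(BJ)/def2-SVP in the gas phase.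

Now the verdicts, item by item. On the height of the climb, the blind forecast of 18.0 kcal/mol for the barrier in electronic energy above the complex of the two partners at ωB97M-V/def2-TZVP//B3LYP-D3(BJ)/def2-SVP in the gas phase came out 13.9 kcal/mol too low. On the place of the saddle point along the path, the blind forecast that the transition state would be early holds: the saddle point is early. On the new bond to hydrogen, the blind forecast of 1.55 Å for C4-H6 at the transition state came out 0.02 Å too long, which counts as a hit. On the old bond to hydrogen, the forecast of 1.22 Å for C6-H6 came out 0.08 Å too short, which counts as a hit.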